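`C/[N:7]=[CH:5]/[CH:4]=[C:9](/C#N)[CH3:2]`

C9 carries a cyano group, and its other substituent is the methyl group C2, which holds H2. C9 is double-bonded to C4, C4 is joined to C5, and C5 is double-bonded to the imine nitrogen N7, which bears a methyl group of its own. The reaction as drawn is `C/[N:7]=[CH:5]/[CH:4]=[C:9](/C#N)[CH3:2]>>C[NH:7]/[CH:5]=[CH:4]\[C:9](C#N)=[CH2:2]`. The step drawn here, read from left to right, is a [1,5] sigmatropic shift of hydrogen from a methyl group, cis to the imine carbon and facing the lone pair of nitrogen, to the nitrogen of a 1-azadiene, giving a dienamine. In this step H2-C2 breaks and H2-N7 forms. In the drawn structures C2-C9 rises to a double bond, C4-C5 rises to a double bond, C9-C4 drops to a single bond and C5-N7 drops to a single bond. The product side has a methylene end on C9, which keeps its cyano group, and a hydrogen on N7, which keeps its methyl group.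

The forecaster reasoned that the cyano group on C9 would acidify the hydrogens of C2 by stabilizing negative charge along the chain. It reasoned that the imine nitrogen would be a reasonably good acceptor, and that the hydrogen would migrate with partial protonic character. The forecaster thought that this would lower the barrier against an all-carbon shift. It judged that bending the chain into a cyclic arrangement and stretching a strong carbon-hydrogen bond should still cost energy. From the cyclic array one would expect C2 to give up H2 as N7 takes it up, hand in hand. The transition state should sit roughly midway between the two ends of the path, with H2 near the centre of its flight. The path should have a single saddle and no intermediate, and it would run in one stage.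

Unless something else is named, barriers are counted from the minimum at the reactant end of the path and given in electronic energy, in the gas phase, at B3LYP-D3(BJ)/def2-SVP. By bond order is meant the Wiberg bond order in the IAO basis. Attention goes to H2, between C2 and N7: once 8% of the stretch of the path in which the bonds change lies behind, the electronic energy at B3LYP-D3(BJ)/def2-SVP in the gas phase has come to 10.5 kcal/mol above the minimum at the reactant end of the path; H2-N7 measures 1.86 Å (bond order 0.06), H2-C2 measures 1.10 Å (0.87). Where does the transition state lie? The transition state is reached at 46% of the stretch of the path in which the bonds change. For the height of the climb, the calculation gives a barrier of 29.8 kcal/mol in electronic energy above the minimum at the reactant end of the path at ωB97M-V/def2-TZVP//B3LYP-D3(BJ)/def2-SVP in the gas phase. Beside it stands a barrier of 25.7 kcal/mol in electronic energy above the minimum at the reactant end of the path at B3LYP-D3(BJ)/def2-SVP in the gas phase. The blind forecast of 33.0 kcal/mol for the barrier in electronic energy above the minimum at the reactant end of the path at B3LYP-D3(BJ)/def2-SVP in the gas phase was 7.3 kcal/mol too high. On where the saddle sits, the blind forecast that the transition state would be central holds: the two forming and breaking bonds have made 52% of their change in bond order at the transition state, on average: by that measure (under 40% early, over 60% late) it is central; where it lies on the way, in per cent of the stretch, is another measure. And how do H2-C2 and H2-N7 stand against each other at the transition state? H2-C2 and H2-N7 are about equally far along at the transition state. As for the sequence, the blind forecast that the two bonds would change together along the path is left without a verdict here. Again the atom to look at is H2: once 49% of the stretch of the path in which the bonds change lies behind, the electronic energy at B3LYP-D3(BJ)/def2-SVP in the gas phase has come to 25.4 kcal/mol above the minimum at the reactant end of the path; H2-N7 measures 1.26 Å (bond order 0.51), H2-C2 measures 1.45 Å (0.37). From the point at 49% of that stretch the energy has 22.7 kcal/mol yet to fall to the minimum at the product end of the path. The calculation gives a reaction energy that comes to 2.7 kcal/mol in electronic energy between the minima at the two ends of the path at B3LYP-D3(BJ)/def2-SVP in the gas phase. The blind forecast that the path would run in one stage holds: the path has a single stage.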